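Start with the drawn reactant, `CC(C)[N+:2]([CH3:3])(N)[O-:6]`. The nitrogen N2 carries a formal positive charge and four neighbours: an isopropyl group, an amino group, the methyl carbon C3 and the oxygen O6, which holds the formal negative charge. The oxygen has no other partner. The methyl carbon and the oxygen are thus both attached to the same atom and sit one nitrogen apart.

The product is `[CH3:3][O:6][N:2](N)C(C)C`. Here N2 is neutral and has three neighbours, and the methyl group now hangs on the oxygen. Reading one drawing against the other, C3-N2 breaks and C3-O6 forms, all in the same step. The isopropyl and amino groups stay where they are, and both formal charges are gone from the drawing. The labelled reaction is `CC(C)[N+:2](N)([O-:6])[CH3:3]>>CC(C)[N:2](N)[O:6][CH3:3]`.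

The saddle point for this methyl shift, and the minima on both sides of it, were optimised at B3LYP-D3(BJ)/def2-SVP. Every other level named below is a single point on those geometries. For somebody who wants to quote a barrier for this step, the open questions are practical ones. How high is the climb from the reactant minimum? How does that number differ when the level is changed? What is the share of the dispersion term?

A word on bookkeeping comes before any energy: what follows is electronic energy at B3LYP-D3(BJ)/def2-SVP in the gas phase wherever nothing else is named, with each barrier counted from the minimum at the reactant end of the path.

Take the dispersion term as the opening item, with the same basis set kept. According to the calculation, at B3LYP-D3(BJ)/def2-SVP, in electronic energy, the D3(BJ) dispersion term moves the barrier, counted from the minimum at the reactant end of the path, by 1.0 kcal/mol, which counts as about the same.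

Next come the two levels with the other basis set. For the methyl migration, set against B3LYP-D3(BJ)/def2-SVP, M06-2X/def2-TZVP//B3LYP-D3(BJ)/def2-SVP raises the barrier, counted from the minimum at the reactant end of the path, by 4.0 kcal/mol, both in electronic energy in the gas phase. Turning to the remaining level, set against B3LYP-D3(BJ)/def2-SVP, ωB97M-V/def2-TZVP//B3LYP-D3(BJ)/def2-SVP raises the barrier, counted from the minimum at the reactant end of the path, by 1.6 kcal/mol, both in electronic energy in the gas phase.

With the shifts stated, the barriers themselves can be set side by side. For the move of C3 from nitrogen to oxygen, the barrier in electronic energy above the minimum at the reactant end of the path in the gas phase, always with the saddle point and the minima on both sides as optimised at B3LYP-D3(BJ)/def2-SVP, comes to 59.9 kcal/mol at B3LYP-D3(BJ)/def2-SVP, 59.0 kcal/mol at B3LYP/def2-SVP, 63.9 kcal/mol at M06-2X/def2-TZVP and 61.5 kcal/mol at ωB97M-V/def2-TZVP.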